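`C[c:2]1c(=O)o[cH:9][cH:4][cH:5]1.FC(F)(F)[C:6]#[CH:1]>>C[C@:2]12C(=O)O[C@H:9]([CH:4]=[CH:5]1)[C:6](C(F)(F)F)=[CH:1]2`

`C[c:2]1c(=O)o[cH:9][cH:4][cH:5]1.OC[C:6]#[CH:1]>>C[C@@:2]12C(=O)O[C@@H:9]([CH:4]=[CH:5]1)[C:6](CO)=[CH:1]2`

The pair shown is made of two reactions of a single class: each time, from left to right as drawn, a Diels-Alder reaction of a 2-pyrone with an alkyne.

The single change between the two reactions is the group on C6: a trifluoromethyl group in the trifluoromethyl member, a hydroxymethyl group in the hydroxymethyl member. On the left-hand side of each reaction stand two molecules: the same methyl-bearing pyrone, a six-membered lactone ring with C2, C5, C4 and C9 as its ring carbons beside the carbonyl carbon, and a terminal alkyne whose triple bond joins C1, which carries hydrogen, to C6. On the right-hand side stands one molecule, a bicyclic lactone in which three two-atom bridges link C2 and C9: the carbonyl carbon with the ring oxygen, C5 with C4, and C1 with C6. In both reactions the right-hand side has two bonds that the left-hand side lacks, C2-C1 and C9-C6. C2-C5 and C4-C9 drop to single bonds, C5-C4 rises to a double bond, and C1-C6 goes from a triple to a double bond. No pair of atoms bonded on the left is unbonded on the right. The changed group sits directly on C6 on both sides, an atom whose bonds change: C6 belongs to the triple bond on the left, and to the new bond C9-C6 and the double bond C1-C6 on the right.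

Reaction energies are ranked with their signs, the more negative being the lower, and not ranked at 1.0 kcal/mol or less apart; the four reaction energies are electronic energies, computed for the gas phase; the four numbers rest on the structures optimised at B3LYP-D3(BJ)/def2-SVP; right-hand side less left-hand side, taken between the separate, relaxed molecules of the two sides: that is either member's reaction energy. At B3LYP-D3(BJ)/def2-SVP, -42.6 kcal/mol is computed as the reaction energy of the trifluoromethyl member, -38.1 kcal/mol as that of the hydroxymethyl member; the difference comes to 4.5 kcal/mol, and the lower value belongs to the trifluoromethyl member. At B3LYP-D3(BJ)/def2-TZVP the reaction energy of the trifluoromethyl member is -35.4 kcal/mol and that of the hydroxymethyl member -30.9 kcal/mol: the trifluoromethyl member is lower in reaction energy by 4.5 kcal/mol. Run the hydroxymethyl member's reaction forwards and the trifluoromethyl member's backwards, on paper: the energy of that exchange is the hydroxymethyl member's reaction energy less the trifluoromethyl member's. Between B3LYP-D3(BJ)/def2-SVP and B3LYP-D3(BJ)/def2-TZVP the shifts in reaction energy are +7.2 kcal/mol for the trifluoromethyl member, +7.2 kcal/mol for the hydroxymethyl member: the difference stays at +4.5 kcal/mol, the same to the tenth. For 550 counted pairs from 320 reactions of the class, by size, reaction energies shift by 7.0 kcal/mol in the median and differences change by 0.6 kcal/mol; eight in ten differences change by no more than 1.0 kcal/mol; a lower member is named at B3LYP-D3(BJ)/def2-SVP in 430 pairs; at B3LYP-D3(BJ)/def2-TZVP that member stays lower in 391, gives way in none, and the call is too close in 39; the pairs counted for the class include this pair. In the case of one more pair from this class, the difference at B3LYP-D3(BJ)/def2-TZVP can be put equal to the one at B3LYP-D3(BJ)/def2-SVP, a rule that is off by 1.0 kcal/mol or less eight times out of ten; the ranking is kept in 391 of 430 ranked pairs; for a single reaction energy the median shift is 7.0 kcal/mol: at least twice a difference's 0.6 kcal/mol; the 1.0 kcal/mol reflects how the differences scatter, not how accurate either level is. The rule holds exactly here: the difference is the same to the tenth at both settings; the ranking is the same both times: the trifluoromethyl member lies lower at B3LYP-D3(BJ)/def2-SVP and at B3LYP-D3(BJ)/def2-TZVP.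

How often such an estimate holds was counted on some computed cases of the class; for further cases it may hold less often.

The reaction energies are better taken from ωB97M-V/def2-TZVP, which on the same geometries gives -45.0 kcal/mol for the trifluoromethyl member and -40.1 kcal/mol for the hydroxymethyl member.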